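In the nitrile ylide `[CH:6]#[N+:2][CH2-:8]`, C6 is an end carbon bearing one hydrogen and triple-bonded to N2, which carries the positive charge, and C8 is a methylene end on the other side of N2, carrying the negative charge. Hydrogens are the only groups on those two carbons. The alkyne `C[C:1]#[C:3]C(F)(F)F` is unsymmetrical: C1 carries a methyl group and C3 a trifluoromethyl group, one on each end of the triple bond. The ylide supplies the chain C8, N2, C6, and the alkyne supplies C1 and C3. Two new carbon-carbon bonds are drawn. C6-C3 forms, tying the hydrogen-bearing end of the ylide to the carbon with the trifluoromethyl group, and C8-C1 forms, tying the methylene end to the carbon with the methyl group. No bond breaks outright as drawn. C3-C1 drops to a double bond. The product `C[C:1]1=[C:3](C(F)(F)F)[CH:6]=[N:2][CH2:8]1` is a neutral five-membered ring. In it C6 is double-bonded to N2, and C8 is a methylene group between N2 and C1.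

The numbers of 30 reactions of our own computing, each, as drawn, a 1,3-dipolar cycloaddition of a nitrile ylide to an alkyne, stand together on a card (a summary in numbers, counted over reactions of one class) of this reaction's class; they all pair a nitrile ylide with a disubstituted alkyne. The level is ωB97M-V/def2-TZVP//B3LYP-D3(BJ)/def2-SVP in the gas phase, the energies are electronic, and a barrier counts from the complex of the two partners. The card's median barrier is 13.1 kcal/mol, and eight of ten of its barriers lie between 10.8 kcal/mol and 16.2 kcal/mol. The card checks itself: one member is left out and estimated by the median of the rest, and so each in turn; the mean miss is 1.7 kcal/mol, and for 70% of the members the estimate comes within two kcal/mol. For this reaction, left out of the count, the card says 13.2 kcal/mol. For this reaction the calculation gives a barrier of 10.3 kcal/mol. Against the card's middle eight tenths this barrier lies under the span's lower end. At 2.9 kcal/mol too high, the estimate's miss is larger than the card's mean error of 1.7 kcal/mol. At the saddle point, C6-C3: between 2.33 Å and 2.51 Å in eight of ten of the card's reactions, 2.45 Å by the card's estimate, 2.39 Å in the calculation; C8-C1: between 2.42 Å and 2.63 Å in eight of ten of the card's reactions, 2.49 Å by the card's estimate, 2.59 Å in the calculation. Which of the two forming bonds is the longer, the estimate has right: C8-C1.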